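Start with what hangs on the reacting atoms in `CC(=O)[N-:1]/[N+:6](C)=[N:7]/C.CC(=O)O[CH:4]=[CH2:9]>>CC(=O)O[C@H:4]1[N:1](C(C)=O)[N:6](C)[N:7](C)[CH2:9]1`. N1 carries the acetyl group and the formal negative charge. N6, next to it, carries a methyl group and the formal positive charge, and N7 at the far end carries a methyl group too. On the alkene, C4 bears the acetoxy group and C9 is a bare methylene end.

The step drawn here, read from left to right, is a 1,3-dipolar cycloaddition of an azimine to an alkene.

Two bonds form, N7-C9 and N1-C4, and they close a five-membered ring of three nitrogens and two carbons. The carbon-carbon double bond C9-C4 drops to a single bond, and so does the nitrogen-nitrogen double bond N7-N6.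

How hard should this be? The acetyl on N1 would spread the negative charge into its carbonyl and steady the dipole. That should raise the barrier somewhat. The forecaster expected a barrier in the usual range for dipoles of this type meeting a monosubstituted alkene. The step would trade one pi bond and the delocalized dipole for two sigma bonds, and that should release energy. The forecaster reasoned that two weak nitrogen-nitrogen single bonds and the lost acyl conjugation should keep that release moderate.

For everything below, the level is ωB97M-V/def2-TZVP//B3LYP-D3(BJ)/def2-SVP in the gas phase and the energies are given in electronic energy, unless something else is named; a barrier is counted from the separated molecules. The transition state treated here is the exo one, with the acetoxy group as the reference. The calculation finds a barrier in electronic energy above the separated molecules at ωB97M-V/def2-TZVP//B3LYP-D3(BJ)/def2-SVP in the gas phase that comes to 13.3 kcal/mol. As for the height of the climb, the blind forecast of 17.0 kcal/mol for the barrier in electronic energy above the separated molecules at ωB97M-V/def2-TZVP//B3LYP-D3(BJ)/def2-SVP in the gas phase lies 3.7 kcal/mol over the calculated value.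

The two partners can also settle against each other first, and the count can start there. That start yields a barrier in electronic energy above the complex of the two partners at ωB97M-V/def2-TZVP//B3LYP-D3(BJ)/def2-SVP in the gas phase that comes to 22.0 kcal/mol. The distance between the two zeros can also be read at the level that made the geometries. There, counted from the complex of the two partners the barrier in electronic energy at B3LYP-D3(BJ)/def2-SVP in the gas phase is 12.3 kcal/mol higher than counted from the separated molecules. One caution: in a basis of this size each partner borrows the other's basis functions once the two are close, which lowers the complex and the transition state by a few kcal/mol against the separated molecules (basis-set superposition).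

Next, the method changes while the geometries stay put. The barrier in electronic energy above the separated molecules in the gas phase, always with the saddle point and the minima on both sides as optimised at B3LYP-D3(BJ)/def2-SVP, comes to 6.1 kcal/mol at B3LYP-D3(BJ)/def2-SVP, 10.8 kcal/mol at M06-2X/6-311+G(d,p), 8.7 kcal/mol at M06-2X/6-31G(d), 9.9 kcal/mol at PBE0-D3(BJ)/def2-TZVP and 13.3 kcal/mol at ωB97M-V/def2-TZVP. Each shift can then be read one at a time. Set against B3LYP-D3(BJ)/def2-SVP, M06-2X/6-31G(d)//B3LYP-D3(BJ)/def2-SVP raises the barrier, counted from the separated molecules, by 2.6 kcal/mol, both in electronic energy in the gas phase. Set against B3LYP-D3(BJ)/def2-SVP, PBE0-D3(BJ)/def2-TZVP//B3LYP-D3(BJ)/def2-SVP raises the barrier, counted from the separated molecules, by 3.8 kcal/mol, both in electronic energy in the gas phase. Set against B3LYP-D3(BJ)/def2-SVP, M06-2X/6-311+G(d,p)//B3LYP-D3(BJ)/def2-SVP raises the barrier, counted from the separated molecules, by 4.7 kcal/mol, both in electronic energy in the gas phase.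

Where does the step lead? The step delivers a reaction energy in electronic energy between the separate, relaxed molecules of the two sides at ωB97M-V/def2-TZVP//B3LYP-D3(BJ)/def2-SVP in the gas phase that comes to -54.3 kcal/mol. The path shows a reaction energy in electronic energy between the minima at the two ends of the path at ωB97M-V/def2-TZVP//B3LYP-D3(BJ)/def2-SVP in the gas phase that comes to -33.8 kcal/mol. The path also shows a reaction energy in electronic energy between the minima at the two ends of the path at B3LYP-D3(BJ)/def2-SVP in the gas phase that comes to -27.7 kcal/mol. The blind forecast of -28.0 kcal/mol for the reaction energy in electronic energy between the separate, relaxed molecules of the two sides at ωB97M-V/def2-TZVP//B3LYP-D3(BJ)/def2-SVP in the gas phase lies 26.3 kcal/mol over the calculated value.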